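`O=[N+]([O-])c1cccc([C:9]2=[CH:5][C@H:8]3O[C@@H:1]2[CH:6]=[CH:2]3)c1`

A nitrophenyl ring, with its nitro group in the meta position, sits on C9 in the reaction `O=[N+]([O-])c1cccc([C:9]2=[CH:5][C@H:8]3O[C@@H:1]2[CH:6]=[CH:2]3)c1>>O=[N+]([O-])c1cccc(-[c:9]2[cH:5][cH:8]o[cH:1]2)c1.[CH:2]#[CH:6]`. C9 is bonded to C1 and carries a double bond to C5, and C5 is bonded to C8. One oxygen bridges C1 and C8, and C6 and C2 hold a double bond between them.

Which bonds have to go? Two bonds break, C8-C2 and C1-C6, and the pair C2 and C6 leaves as the small molecule. The oxygen stays with C1, C9, C5 and C8 in a five-membered ring, with the nitrophenyl ring still on C9.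

The step drawn here, read from left to right, is a retro-Diels-Alder loss of an alkyne from a 7-oxanorbornadiene to a furan.

Where do the geometries come from? The saddle point and the minima on both sides were optimised at B3LYP-D3(BJ)/def2-SVP in the gas phase. Every other level here is a single point on those same geometries.

That leaves questions about energy. What does each of the other levels do to the barrier, how high is the barrier at each one, and what separates the two sides? What follows is electronic energy at B3LYP-D3(BJ)/def2-SVP in the gas phase wherever nothing else is named, with each barrier counted from the reactant at its lowest located minimum.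

Take the shifts in turn, beginning with the two levels that carry different functional names. For the first of them, going from B3LYP-D3(BJ)/def2-SVP to M06-2X/def2-TZVP//B3LYP-D3(BJ)/def2-SVP, in electronic energy in the gas phase, raises the barrier, counted from the reactant at its lowest located minimum, by 1.2 kcal/mol. For the second, going from B3LYP-D3(BJ)/def2-SVP to PBE0-D3(BJ)/def2-TZVP//B3LYP-D3(BJ)/def2-SVP, in electronic energy in the gas phase, raises the barrier, counted from the reactant at its lowest located minimum, by 4.4 kcal/mol.

The remaining two levels share one functional name and differ in basis set. With the first of this pair, going from B3LYP-D3(BJ)/def2-SVP to ωB97X-D/6-311+G(d,p)//B3LYP-D3(BJ)/def2-SVP, in electronic energy in the gas phase, raises the barrier, counted from the reactant at its lowest located minimum, by 5.8 kcal/mol. With the second, going from B3LYP-D3(BJ)/def2-SVP to ωB97X-D/def2-TZVP//B3LYP-D3(BJ)/def2-SVP, in electronic energy in the gas phase, raises the barrier, counted from the reactant at its lowest located minimum, by 5.3 kcal/mol.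

How high, then, is the saddle point at each level, taken in the same order? With the saddle point and the minima on both sides kept as optimised at B3LYP-D3(BJ)/def2-SVP, the barrier in electronic energy above the reactant at its lowest located minimum in the gas phase comes to 36.8 kcal/mol at B3LYP-D3(BJ)/def2-SVP, 38.0 kcal/mol at M06-2X/def2-TZVP, 41.2 kcal/mol at PBE0-D3(BJ)/def2-TZVP, 42.5 kcal/mol at ωB97X-D/6-311+G(d,p) and 42.1 kcal/mol at ωB97X-D/def2-TZVP.

One question remains: what lies between the two sides of the step once the molecules are apart and relaxed? The starting point is a reaction energy of 15.2 kcal/mol in electronic energy between the separate, relaxed molecules of the two sides at B3LYP-D3(BJ)/def2-SVP in the gas phase. The next two single points give a reaction energy of 12.5 kcal/mol in electronic energy between the separate, relaxed molecules of the two sides at M06-2X/def2-TZVP//B3LYP-D3(BJ)/def2-SVP in the gas phase and a reaction energy of 21.3 kcal/mol in electronic energy between the separate, relaxed molecules of the two sides at PBE0-D3(BJ)/def2-TZVP//B3LYP-D3(BJ)/def2-SVP in the gas phase. The pair with the shared functional name gives a reaction energy of 16.5 kcal/mol in electronic energy between the separate, relaxed molecules of the two sides at ωB97X-D/6-311+G(d,p)//B3LYP-D3(BJ)/def2-SVP in the gas phase and a reaction energy of 15.3 kcal/mol in electronic energy between the separate, relaxed molecules of the two sides at ωB97X-D/def2-TZVP//B3LYP-D3(BJ)/def2-SVP in the gas phase.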